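`C/[N:6]=[NH+:4]\[CH-:5]C.C[CH3:2]`

Methyl groups sit on both ends of a three-atom chain in one molecule, on N6 and on C5, and another methyl group sits on C2 of ethane: `C/[N:6]=[NH+:4]\[CH-:5]C.C[CH3:2]>>C[NH:6][NH:4][CH:5](C)[CH2:2]C`. The bonds that change in this step: a carbon-carbon bond forms, a hydrogen-nitrogen bond forms, a carbon-hydrogen bond breaks and a nitrogen-nitrogen double bond becomes a single bond; the members of its class, steps that start from two molecules, drawn from a public data set and recomputed here, share this pattern. Membership goes by the changing bonds and by which of them share an atom, not by what else the molecules bear; the largest member has 9 non-hydrogen atoms.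

The partner of ethane, `C[CH-:5]/[NH+:4]=[N:6]\C`, has the chain C5, N4, N6. C5 carries a formal negative charge, one hydrogen and its methyl group. N4, in the middle, carries a formal positive charge and one hydrogen, and a double bond joins it to N6. N6 carries its methyl group and no hydrogen. The two formal charges cancel, and the molecule is neutral overall. The other molecule, `C[CH3:2]`, has single bonds alone and no charge; C2 is one of its two carbons, and H2 is one of the three hydrogens on C2.

In this step C2-H2 breaks and N6-H2 forms, which puts H2 on N6. C5-C2 forms and joins the two molecules into one. N4-N6 drops to a single bond. At the saddle point the reacting atoms C5, N4, N6, H2 and C2 form a ring of five atoms. The product, `C[CH2:2][CH:5](C)[NH:4][NH:6]C`, carries no formal charge. Its new bonds are C5-C2 and N6-H2: C5 now bears C2, and N6 now bears the former H2, while C2 is left with two hydrogens.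

Both barriers count from the separated molecules, at B3LYP-D3(BJ)/def2-SVP, with geometries and harmonic frequencies of that level, as ideal gases at 298.15 K and 1 atm each; in this class two molecules meet at the saddle point. A free energy of activation holds more than the electronic barrier: the changes in zero-point energy and thermal enthalpy, and the entropy change times minus the temperature. The electronic barrier of this step, 40.5 kcal/mol, becomes 49.0 kcal/mol in free energy: the correction amounts to +8.5 kcal/mol. By itself the entropy term is +10.3 kcal/mol: two molecules that moved freely are one unit at the saddle point, and that motion is now vibration. 36 of this class's steps give a median correction of +9.2 kcal/mol; their middle four fifths span +8.4 kcal/mol to +10.7 kcal/mol; the step told here lies inside that range. For a further step of the class: its electronic barrier plus 9.2 kcal/mol, margin 1.5 kcal/mol: enough in at least four of five counted steps. This step's own sum, 49.7 kcal/mol, misses the computed 49.0 kcal/mol by 0.7 kcal/mol: inside the margin.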